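In `C=C[N:2]=[N+:1]=[N-:8].CC(=O)c1ccc([C:9]#[CH:5])cc1>>C=C[n:2]1[n:1][n:8][cH:5][c:9]1-c1ccc(C(C)=O)cc1`, a vinyl group sits on N2 of the azide, whose chain continues through the central N1 to the terminal N8, while the alkyne carries a hydrogen on C5 and, on C9, a benzene ring with an acetyl group opposite the alkyne. The step drawn here, read from left to right, is a 1,3-dipolar cycloaddition of an azide to an alkyne. Two bonds form, N2-C9 and N8-C5, and each joins an end of the azide to an end of the alkyne. The nitrogen bearing the vinyl group thus becomes bonded to the carbon bearing the benzene ring. The product `C=Cn1nncc1-c1ccc(C(C)=O)cc1` holds a five-membered ring of three nitrogen and two carbon atoms, with the vinyl group and the aryl group on neighbouring ring atoms.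

How high is the saddle point between these structures, and how much does the quoted height depend on the kind of energy and on the point from which it is counted? What follows is electronic energy at ωB97M-V/def2-TZVP on geometries from B3LYP-D3(BJ)/def2-SVP in the gas phase, with each barrier counted from the separated molecules, wherever nothing else is named. Here the calculation finds a barrier that comes to 19.8 kcal/mol in electronic energy above the separated molecules at ωB97M-V/def2-TZVP//B3LYP-D3(BJ)/def2-SVP in the gas phase.

The first term to enter is zero-point energy. With it included, the saddle point presents a barrier that comes to 20.2 kcal/mol in electronic energy with zero-point energy above the separated molecules at ωB97M-V/def2-TZVP//B3LYP-D3(BJ)/def2-SVP in the gas phase. At B3LYP-D3(BJ)/def2-SVP in the gas phase, electronic energy with zero-point energy in place of electronic energy moves the barrier, counted from the separated molecules, by 0.4 kcal/mol: the two values count as about the same. The enthalpy of activation is the difference in enthalpy between the saddle point and the starting point, which extends the electronic energy difference by the zero-point and thermal terms and the pressure-volume term. Enthalpy yields a barrier that comes to 20.0 kcal/mol in enthalpy above the separated molecules at ωB97M-V/def2-TZVP//B3LYP-D3(BJ)/def2-SVP in the gas phase. At B3LYP-D3(BJ)/def2-SVP in the gas phase, enthalpy in place of electronic energy moves the barrier, counted from the separated molecules, by 0.2 kcal/mol: the two values count as about the same. Passing to free energy brings a barrier that comes to 31.8 kcal/mol in free energy (harmonic, 1 atm) above the separated molecules at ωB97M-V/def2-TZVP//B3LYP-D3(BJ)/def2-SVP in the gas phase. At B3LYP-D3(BJ)/def2-SVP in the gas phase, free energy (harmonic, 1 atm) in place of electronic energy raises the barrier, counted from the separated molecules, by 12.0 kcal/mol. Treating the low modes apart gives a barrier that comes to 33.3 kcal/mol in free energy (low modes after Grimme, 1 atm) above the separated molecules at ωB97M-V/def2-TZVP//B3LYP-D3(BJ)/def2-SVP in the gas phase. The last variable is the standard state, and here the calculation arrives at a barrier that comes to 31.4 kcal/mol in free energy (low modes after Grimme, 1 M) above the separated molecules at ωB97M-V/def2-TZVP//B3LYP-D3(BJ)/def2-SVP in the gas phase. The harmonic counterpart is a barrier that comes to 29.9 kcal/mol in free energy (harmonic, 1 M) above the separated molecules at ωB97M-V/def2-TZVP//B3LYP-D3(BJ)/def2-SVP in the gas phase.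

From where is the barrier counted? The same saddle point also presents a barrier that comes to 24.3 kcal/mol in electronic energy above the complex of the two partners at ωB97M-V/def2-TZVP//B3LYP-D3(BJ)/def2-SVP in the gas phase. The free-energy counterpart is a barrier that comes to 25.6 kcal/mol in free energy (low modes after Grimme, 1 M) above the complex of the two partners at ωB97M-V/def2-TZVP//B3LYP-D3(BJ)/def2-SVP in the gas phase. How far apart do the two starting points lie? Counted from the complex of the two partners the barrier in electronic energy at B3LYP-D3(BJ)/def2-SVP in the gas phase is 5.9 kcal/mol higher than counted from the separated molecules. The depth of the complex is no sharp number here: in a double-zeta basis close partners borrow each other's basis functions, and that lowers both the complex and the transition state by a few kcal/mol against the separated molecules.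

Where does the step lead? The step shows a reaction energy that comes to -66.1 kcal/mol in electronic energy between the minima at the two ends of the path at ωB97M-V/def2-TZVP//B3LYP-D3(BJ)/def2-SVP in the gas phase. The path shows a reaction energy that comes to -64.0 kcal/mol in electronic energy between the minima at the two ends of the path at B3LYP-D3(BJ)/def2-SVP in the gas phase.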